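Exam question: in the rearrangement `C#C[C:5](=C)[C:1](=[C:7]=C)[OH:4]>>[H]/[O+:4]=[C-:1]\[C:7](=C)[C:5](=C)C#C`, is it the hydroxyl-bearing carbon of the allene whose charge changes most toward negative on the way to the transition state?

Answer. As drawn, the reactant is an allenol whose hydroxyl-bearing carbon is joined to an enyne unit; the product is a hydroxycarbene attached to a branched diene that keeps the alkyne. The enyne unit migrates along the allene: C5-C7 forms and C1-C5 breaks.

In e, and in the order reactant end of the path, transition state, product end, the labelled atoms bear these IAO charges, at B3LYP-D3(BJ)/def2-SVP: O4 -0.46, -0.41, -0.33; C1 0.18, 0.03, -0.03; C5 0.00, 0.03, -0.02; C7 -0.08, 0.03, -0.04.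

C1 is the allene end that bears the hydroxyl oxygen O4, and in the product it is the carbon drawn with the formal negative charge; in the calculation, the largest shift toward negative charge among the labelled atoms on the way to the transition state is C1's: 0.15 e. C7 is the central carbon of the allene, placed between C1 and the terminal methylene group, and it receives the migrating carbon; on the way to the transition state C7 has become more positive by 0.11 e: the largest such shift among the labelled atoms.

Again reactant end, transition state, product end of the path: the Wiberg orders (IAO basis, at B3LYP-D3(BJ)/def2-SVP) of the bonds that change: C5-C7 0.01, 0.59, 1.00; C1-C5 1.00, 0.55, 0.03; C1-O4 1.04, 1.17, 1.45; C1-C7 1.76, 1.41, 1.11.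

C1-C5 makes up 64% of the stretching of the two forming and breaking bonds in the transition state's imaginary mode (589i cm-1): the largest share.

Reactant end of the path, transition state, product end: in that order, the sum of the Wiberg orders of the changing bonds that end at one atom: C1 (C1-C5, C1-O4 and C1-C7): 3.80, 3.13, 2.59, the transition state's neither the lowest nor the highest of the three by as much as 0.10; C7 (C5-C7 and C1-C7): 1.77, 2.00, 2.11, the transition state's neither the lowest nor the highest of the three by as much as 0.10.

For the migration of the enyne carbon C5 across the three-membered ring of the transition state, the calculation gives a barrier of 64.6 kcal/mol in electronic energy above the minimum at the reactant end of the path at ωB97M-V/def2-TZVP//B3LYP-D3(BJ)/def2-SVP in the gas phase.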